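The structure is `c1(Cl)[cH:3][c:6](c(nc1)-c1nnn[nH]1)[NH:8][C:1](=[O:5])[c:4]1ccc(c[cH:2]1)C(C)(C)C`. From the tert-butyl group at one end, the walk crosses a benzene ring to C4, on the opposite ring position, and reaches the carbonyl carbon C1, which carries O5 and is bonded to N8. N8 carries H8 and C6 of a pyridine ring, where the position next to C6 holds a tetrazole and a chlorine sits on the ring atom beyond C3. The moving part is the C1-N8 bond. No bond forms or breaks: this is a rotation about the bond from carbon to nitrogen in an N-aryl amide. A forecast came first, and a calculation followed it. The origin of both geometries and energies is OrbMol v2 (a neural network potential).

The forecaster was given the kind of step, the drawing and a short note on the start, and no number. It took the start for an ordinary trans amide, with C6 beside O5 and H8 pointing away toward the tetrazole nitrogen on the adjacent ring position, a contact that held the pyridine ring nearly coplanar with the amide while the hydrogen on C3 touched O5 weakly. Turning about C1-N8 had to break the overlap of the nitrogen lone pair with the carbonyl, but it reasoned that the electron-poor pyridine ring already drew on that lone pair and the benzoyl ring competed slightly for the carbonyl, which placed the barrier under the usual amide value. The gas phase offered the polar planar form no support, and it judged that this trimmed the barrier a little, while weakening of the hydrogen bond at the saddle offset that trim. At the saddle it pictured N8 pyramidalising and C1-N8 stretching as its partial double-bond character was lost. In the end state it saw the pyridine ring pressed against the benzoyl ring, forcing one ring to twist, weakening the conjugation and straining the hydrogen bond to the tetrazole, while H8 came beside O5 with no benefit, and it placed the end somewhat further above the start than for a simple anilide.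

C6 and H8 trade places: C6 is on the side of O5 in the first minimum, H8 in the second minimum. At the saddle point both groups on N8 lean toward O5, one on each face of the carbonyl plane. Only one of the two paths over the top was calculated. The torsion angle O5-C1-N8-H8 reads 74° at the saddle, against about 175° in the first minimum and about 20° in the second minimum, and the torsion angle O5-C1-N8-C6 reads -74° at the transition state, against about 0° in the first minimum and about -160° in the second minimum. C1-N8 goes from 1.38 Å in the first minimum to 1.44 Å at the transition state and to 1.39 Å in the second minimum. The sum of the three bond angles at N8 is 360° in the first minimum, about 350° at the saddle point and 360° in the second minimum. A turn about C4-C1 comes with the motion: the departure from flat about C4-C1 moves from about 15° in the first minimum to about 0° at the transition state and to about 45° in the second minimum. The tilt about N8-C6, counted from flat, is about 5° in the first minimum, about 20° in the transition state and about 20° in the second minimum. The forecast of 1.44 Å for the axis at the saddle point met the computed value.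

The zero is the first minimum, with gas-phase electronic energy. The path crosses a saddle point 14.4 kcal/mol above the start. The path was traced from a single starting conformer. For the barrier the guess stood at 16.0 kcal/mol, 1.6 kcal/mol too high. OrbMol v2 mimics ωB97M-V/def2-TZVPD. The end lies 7.4 kcal/mol above the start, which leaves a return barrier of 7.0 kcal/mol. For the end minus the start the guess stood at 5.0 kcal/mol, 2.4 kcal/mol too low.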